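`C/[N+:2]([CH2-:1])=[CH:5]\[C:6](C)=O.FC(F)(F)OC[C:7]#[CH:3]`

How high is the barrier of the step below, and on which choices does that number depend?

C5 carries the acetyl group and is double-bonded to N2, which also bears a methyl group and the methylene end C1. In the alkyne, C7 carries the trifluoromethoxymethyl group and C3 is the terminal carbon. The step as drawn is `C/[N+:2]([CH2-:1])=[CH:5]\[C:6](C)=O.FC(F)(F)OC[C:7]#[CH:3]>>C[N:2]1[CH2:1][C:7](COC(F)(F)F)=[CH:3][C@@H:5]1[C:6](C)=O`. The bonds C5-C3 and C1-C7 form. The product holds a five-membered ring with one nitrogen. As drawn, from left to right, this step is a 1,3-dipolar cycloaddition of an azomethine ylide to an alkyne.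

The forecaster reasoned that the acetyl group draws electron density from C5 and leaves C1 as the more nucleophilic end. The forecaster judged the alkyne unactivated since its substituent was a saturated tether. The forecaster expected conjugation between the carbonyl and the ylide to make distorting the ylide costly. The alkyne would also have to bend its substituents away from linearity. The unactivated alkyne should raise the barrier. The forecaster reasoned that two new sigma bonds would replace one pi bond of the alkyne and the delocalized pi system of the ylide. The loss of that delocalization should only trim the energy released.

For the numbers that follow, unless the sentence names something else, read every energy as electronic energy at ωB97M-V/def2-TZVP on geometries from B3LYP-D3(BJ)/def2-SVP in the gas phase and every barrier as measured from the separated molecules. The calculation gives a barrier that comes to 2.5 kcal/mol above the separated molecules, in electronic energy at ωB97M-V/def2-TZVP//B3LYP-D3(BJ)/def2-SVP in the gas phase. The blind forecast of 13.0 kcal/mol for the barrier in electronic energy above the separated molecules at ωB97M-V/def2-TZVP//B3LYP-D3(BJ)/def2-SVP in the gas phase lies 10.5 kcal/mol over the calculated value.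

Next comes a barrier that comes to 3.3 kcal/mol above the separated molecules, in electronic energy with zero-point energy at ωB97M-V/def2-TZVP//B3LYP-D3(BJ)/def2-SVP in the gas phase. Enthalpy shows a barrier that comes to 3.1 kcal/mol above the separated molecules, in enthalpy at ωB97M-V/def2-TZVP//B3LYP-D3(BJ)/def2-SVP in the gas phase. The harmonic free energy has a barrier that comes to 15.5 kcal/mol above the separated molecules, in free energy (harmonic, 1 atm) at ωB97M-V/def2-TZVP//B3LYP-D3(BJ)/def2-SVP in the gas phase.

Grimme's treatment of low modes gives each vibration an entropy between that of a harmonic oscillator and that of a free rotor, closer to the rotor the softer the vibration, while zero-point energy and enthalpy stay harmonic. With that treatment the saddle point stands at a barrier that comes to 16.6 kcal/mol above the separated molecules, in free energy (low modes after Grimme, 1 atm) at ωB97M-V/def2-TZVP//B3LYP-D3(BJ)/def2-SVP in the gas phase.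

The standard state comes next. The harmonic count arrives at a barrier that comes to 13.6 kcal/mol above the separated molecules, in free energy (harmonic, 1 M) at ωB97M-V/def2-TZVP//B3LYP-D3(BJ)/def2-SVP in the gas phase. The count after Grimme arrives at a barrier that comes to 14.7 kcal/mol above the separated molecules, in free energy (low modes after Grimme, 1 M) at ωB97M-V/def2-TZVP//B3LYP-D3(BJ)/def2-SVP in the gas phase.

The count can also start from the complex of the two partners. From that zero, the electronic energy shows a barrier that comes to 8.0 kcal/mol above the complex of the two partners, in electronic energy at ωB97M-V/def2-TZVP//B3LYP-D3(BJ)/def2-SVP in the gas phase. The free energy from the same zero shows a barrier that comes to 10.2 kcal/mol above the complex of the two partners, in free energy (low modes after Grimme, 1 M) at ωB97M-V/def2-TZVP//B3LYP-D3(BJ)/def2-SVP in the gas phase. Counted from the complex of the two partners the barrier in electronic energy at B3LYP-D3(BJ)/def2-SVP in the gas phase is 7.7 kcal/mol higher than counted from the separated molecules. One caution: in a basis of this size each partner borrows the other's basis functions once the two are close, which lowers the complex and the transition state by a few kcal/mol against the separated molecules (basis-set superposition).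

The path ends with a reaction energy that comes to -70.0 kcal/mol between the minima at the two ends of the path, in electronic energy at ωB97M-V/def2-TZVP//B3LYP-D3(BJ)/def2-SVP in the gas phase. The same ends also show a reaction energy that comes to -63.9 kcal/mol between the minima at the two ends of the path, in electronic energy at B3LYP-D3(BJ)/def2-SVP in the gas phase. The full reaction shows a reaction energy that comes to -78.6 kcal/mol between the separate, relaxed molecules of the two sides, in electronic energy at ωB97M-V/def2-TZVP//B3LYP-D3(BJ)/def2-SVP in the gas phase. The blind forecast of -57.0 kcal/mol for the reaction energy in electronic energy between the separate, relaxed molecules of the two sides at ωB97M-V/def2-TZVP//B3LYP-D3(BJ)/def2-SVP in the gas phase lies 21.6 kcal/mol over the calculated value.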